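`Fc1ccccc1[C:1]#[N+:2][S-:4].C[CH:5]=[CH2:8]>>C[C@H:5]1[S:4][N:2]=[C:1](c2ccccc2F)[CH2:8]1`

`CCC[C:1]#[N+:2][S-:4].C[CH:5]=[CH2:8]>>CCC[C:1]1=[N:2][S:4][C@@H:5](C)[CH2:8]1`

Taken from left to right as drawn, the one reaction is a 1,3-dipolar cycloaddition of a nitrile sulfide to an alkene and so is the other.

The 2-fluorophenyl member has a 2-fluorophenyl group on C1 where the propyl member has a propyl group. On the left-hand side of each reaction stand two molecules: a nitrile sulfide, with C1 triply bonded to N2, N2 singly bonded to S4, a formal positive charge on N2 and a formal negative charge on S4; and propene, with a double bond between C5, which bears the methyl group, and the methylene carbon C8. On the right-hand side stands one molecule with a five-membered ring. That ring runs from C1 through N2, S4, C5 and C8 back to C1. Two bonds are new on the right-hand side: C1-C8 and S4-C5. C8-C5 drops to a single bond, and C1-N2, triple on the left-hand side, is double on the right-hand side. No bond between labelled atoms is gone; the formal charges on N2 and S4 are. The changed group stands on C1 on each side, directly on an atom whose bonds change. In the 2-fluorophenyl group, the ring carbon bonded to C1 is next to such an atom, and the fluorine lies further off, on the neighbouring ring carbon. In the propyl group, the methylene carbon bonded to C1 is next to such an atom, and the other two carbons lie further off.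

The same structures, those optimised at B3LYP-D3(BJ)/def2-SVP, are used at both levels; only the level changes; the reaction energies stay electronic and in the gas phase; a reaction energy is, for both members, the difference between the separate, relaxed molecules of the two sides, left-hand side subtracted from right-hand side; two reaction energies within 1.0 kcal/mol of each other are too close to call; otherwise the more negative one is named as the lower. At B3LYP-D3(BJ)/def2-SVP, -45.8 kcal/mol is computed as the reaction energy of the 2-fluorophenyl member, -44.4 kcal/mol as that of the propyl member; the two differ by 1.4 kcal/mol, with the 2-fluorophenyl member the lower. The 2-fluorophenyl member has a reaction energy of -53.3 kcal/mol at ωB97M-V/def2-TZVP, the propyl member one of -50.6 kcal/mol; the 2-fluorophenyl member's reaction energy is the lower of the two, by 2.7 kcal/mol. The propyl member's reaction energy less the 2-fluorophenyl member's equals the energy of an exchange on paper, in which the propyl member's reaction runs forwards and the 2-fluorophenyl member's backwards. The step from B3LYP-D3(BJ)/def2-SVP to ωB97M-V/def2-TZVP changes the reaction energy of the 2-fluorophenyl member by -7.5 kcal/mol and that of the propyl member by -6.2 kcal/mol: the difference goes from +1.4 kcal/mol to +2.7 kcal/mol, a change of 1.3 kcal/mol. In this class, where 1,131 pairs of 621 reactions are counted, this change of level shifts a reaction energy by 7.4 kcal/mol and the difference within a pair by 0.5 kcal/mol, median sizes; in eight pairs out of ten the difference changes by at most 1.1 kcal/mol; for the 879 pairs that can be ranked at B3LYP-D3(BJ)/def2-SVP, the ranking at ωB97M-V/def2-TZVP is the same in 798, reversed in none and too close to call in 81; this pair was itself counted. If the pair is a new one of this class, take the difference as it stands at B3LYP-D3(BJ)/def2-SVP and use that value at ωB97M-V/def2-TZVP: eight pairs out of ten stay within 1.1 kcal/mol; of the 879 ranked pairs the ranking survives in 798; the 0.5 kcal/mol of a difference compares with 7.4 kcal/mol for a reaction energy on its own: at least double; the 1.1 kcal/mol reflects how the differences scatter, not how accurate either level is. This pair: a change of 1.3 kcal/mol in the difference, outside the 1.1 kcal/mol that covers eight pairs in ten; the 2-fluorophenyl member stays the lower member, at B3LYP-D3(BJ)/def2-SVP and at ωB97M-V/def2-TZVP.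

How often such an estimate holds was counted on some computed cases of the class; for further cases it may hold less often.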